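How does this ring let go of its sulfur dioxide, and how high is the climb along the way?

Let us take it slowly and begin at the reactant end of the path, where every bond of the ring is still in place. Here is the molecule with its reacting atoms labelled: `CO[C:5]1=[C:1](C=O)[CH2:6][S:2](=O)(=O)[CH2:8]1`. The ring has five members, four carbons and one sulfur. Sulfur S2 carries two oxygens and is bonded to the methylene carbons C6 and C8. C6 is bonded to C1, C8 is bonded to C5, and C1 and C5 share the double bond of the ring. C5 bears a methoxy group and C1 bears an aldehyde group.

Now put both sides of the step next to each other: `CO[C:5]1=[C:1](C=O)[CH2:6][S:2](=O)(=O)[CH2:8]1>>CO[C:5]([C:1](C=O)=[CH2:6])=[CH2:8].O=[S:2]=O`. The step drawn here, read from left to right, is a cheletropic loss of sulfur dioxide from a 3-sulfolene to a diene.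

Take a pencil and read the two sides bond by bond. The sulfur leaves with its two oxygens, so C6-S2 breaks and C8-S2 breaks. In the carbon skeleton, C1-C5 drops to a single bond. C6-C1 rises to a double bond, and so does C5-C8. The four carbons C6, C1, C5 and C8 now form an open chain with a double bond at each end, and the methoxy group and the aldehyde group stay on C5 and C1.

That leaves some questions open. Do the two carbon-sulfur bonds change together, or one after the other? Where along the path does the transition state lie? And how high is it?

Two conventions come next, and they hold for everything below. For the energies, unless something else is named, an energy here is an electronic energy at B3LYP-D3(BJ)/def2-SVP in the gas phase, and a barrier is counted from the minimum at the reactant end of the path. For the bonds, bond orders are Wiberg bond orders in the IAO basis.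

Keep your eye on C6-S2 and C8-S2. Those are the two contacts to read at each stop we make.

Here is one stop on the way up, with both carbon-sulfur contacts in view: at 24% of the stretch of the path in which the bonds change the electronic energy at B3LYP-D3(BJ)/def2-SVP in the gas phase is 12.7 kcal/mol above the minimum at the reactant end of the path, with C6-S2 at 2.09 Å (bond order 0.58), C8-S2 at 1.95 Å (0.64).

Next, look for the top of the path. Where does it come? The transition state comes at 51% of the stretch of the path in which the bonds change. Judged by how far the bond changes have come, the transition state is central.

How high is that top? The climb comes out as a barrier in electronic energy above the minimum at the reactant end of the path at B3LYP-D3(BJ)/def2-SVP in the gas phase that comes to 19.8 kcal/mol. Beside it stands a barrier in electronic energy above the minimum at the reactant end of the path at ωB97M-V/def2-TZVP//B3LYP-D3(BJ)/def2-SVP in the gas phase that comes to 33.6 kcal/mol.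

Now to the question about the two bonds that break, taking each carbon-sulfur bond in turn. C6-S2 is half changed at 44% of the stretch of the path in which the bonds change. C8-S2 is half changed at 55% of that stretch. Along the path the bonds change in one stage.

Go past the top now, and look once more at the two carbon-sulfur contacts and at the energy beside them: at 75% of the stretch of the path in which the bonds change the electronic energy at B3LYP-D3(BJ)/def2-SVP in the gas phase is 15.3 kcal/mol above the minimum at the reactant end of the path, with C6-S2 at 2.66 Å (bond order 0.11), C8-S2 at 2.43 Å (0.21).

At 75% of that stretch the path is not yet at its end: the energy there lies 14.0 kcal/mol above the minimum at the product end of the path. The step as a whole carries a reaction energy in electronic energy between the minima at the two ends of the path at B3LYP-D3(BJ)/def2-SVP in the gas phase that comes to 1.3 kcal/mol. Oxidised sulfur needs a larger basis than def2-SVP. This step's reaction energy is better taken from ωB97M-V/def2-TZVP, which on the same geometries gives +13.8 kcal/mol.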